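`C[N+:6]([C-:4](c1cccc(C(F)(F)F)c1)[CH:9]=[CH2:2])=[CH2:7]`

The bond to make is C7-C2, and the whole change is drawn here: `C[N+:6]([C-:4](c1cccc(C(F)(F)F)c1)[CH:9]=[CH2:2])=[CH2:7]>>C[N:6]1[C:4](c2cccc(C(F)(F)F)c2)=[CH:9][CH2:2][CH2:7]1`. Reading the two sides, N6-C7 drops to a single bond, C9-C2 drops to a single bond, and C4-C9 rises to a double bond. The aryl ring with its trifluoromethyl group stays on C4, and the methyl group stays on N6. The product carries a five-membered ring with the nitrogen in it.

The step drawn here, read from left to right, is a 1,5-electrocyclisation of a C-vinyl azomethine ylide.

A chemist planning around this step wants one figure for the barrier, and several correct figures exist for the same saddle point. How high is the barrier in bare electronic energy? What happens to the figure as each further term comes in? From which minimum does the count start? And where does the step end up?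

For what comes next, the level is ωB97M-V/def2-TZVP//B3LYP-D3(BJ)/def2-SVP in the gas phase and the energies are given in electronic energy, unless something else is named; a barrier is counted from the reactant at its lowest located minimum. On that footing the calculation gives a 9.5 kcal/mol barrier in electronic energy above the reactant at its lowest located minimum at ωB97M-V/def2-TZVP//B3LYP-D3(BJ)/def2-SVP in the gas phase.

Now the terms, one at a time. Next comes a 9.3 kcal/mol barrier in electronic energy with zero-point energy above the reactant at its lowest located minimum at ωB97M-V/def2-TZVP//B3LYP-D3(BJ)/def2-SVP in the gas phase. Enthalpy is the following kind, and the step has an 8.9 kcal/mol barrier in enthalpy above the reactant at its lowest located minimum at ωB97M-V/def2-TZVP//B3LYP-D3(BJ)/def2-SVP in the gas phase.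

The next kind is the one tied to the rate of a step: the cost of reaching the saddle point once heat and molecular motion are counted in.

The plain harmonic treatment gives a 9.3 kcal/mol barrier in free energy (harmonic, 1 atm) above the reactant at its lowest located minimum at ωB97M-V/def2-TZVP//B3LYP-D3(BJ)/def2-SVP in the gas phase. Handling the low modes after Grimme gives a 9.4 kcal/mol barrier in free energy (low modes after Grimme, 1 atm) above the reactant at its lowest located minimum at ωB97M-V/def2-TZVP//B3LYP-D3(BJ)/def2-SVP in the gas phase. The standard state is the remaining choice. With the harmonic treatment, the step shows a 9.3 kcal/mol barrier in free energy (harmonic, 1 M) above the reactant at its lowest located minimum at ωB97M-V/def2-TZVP//B3LYP-D3(BJ)/def2-SVP in the gas phase. With the Grimme treatment, it shows a 9.4 kcal/mol barrier in free energy (low modes after Grimme, 1 M) above the reactant at its lowest located minimum at ωB97M-V/def2-TZVP//B3LYP-D3(BJ)/def2-SVP in the gas phase.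

Every count so far began at the reactant's lowest minimum. The path has a starting point of its own, the minimum at its reactant end. Counted from there, the step shows a 7.2 kcal/mol barrier in electronic energy above the minimum at the reactant end of the path at ωB97M-V/def2-TZVP//B3LYP-D3(BJ)/def2-SVP in the gas phase.

And the far end of the step? The step has a -40.8 kcal/mol reaction energy in electronic energy between the minima at the two ends of the path at B3LYP-D3(BJ)/def2-SVP in the gas phase. It also has a -48.4 kcal/mol reaction energy in electronic energy between the minima at the two ends of the path at ωB97M-V/def2-TZVP//B3LYP-D3(BJ)/def2-SVP in the gas phase.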